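The forecaster could see the structures and the bonds that change. It could see no number of the calculation. The step as drawn is `C[C@:5]12[CH:3]=[CH:4][C@H:9]([O:11][C:1]1=O)[C:6](CO)=[CH:7]2>>C[c:5]1[cH:3][cH:4][cH:9][c:6](CO)[cH:7]1.O=[C:1]=[O:11]`. As drawn, from left to right, this step is a retro-Diels-Alder loss of carbon dioxide from the bicyclic adduct of a 2-pyrone and an alkyne. In the reactant, three two-atom bridges join the bridgeheads C5 and C9: C3 with C4, C7 with C6, and C1 with O11. Each pair of bridges closes a six-membered ring. C5 carries the methyl group, C6 carries the hydroxymethyl group, and C1 is the carbonyl carbon of the lactone. The drawing has C5-C1 and C9-O11 as the two bonds that break. The six carbons C5, C3, C4, C9, C6 and C7 remain as the benzene ring of `Cc1cccc(CO)c1`, and C1 leaves with O11 as `O=C=O`.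

The forecaster reasoned that the gain from forming this ring and from releasing a small gas molecule would let the transition state stop short of the far end of the coordinate. It concluded that the transition state should be central, with both bonds clearly stretched and the new ring still puckered. The forecaster reasoned that C5-C1 should be the easier bond to stretch because C5 would build stabilised allylic character as the bond opens. The forecaster judged C9-O11 to be the stronger and more polar bond, and it reasoned that the lone pairs on O11 would keep this bond engaged with the developing carbon dioxide; C9-O11 should therefore stay the shorter of the two at the saddle point. The forecaster judged the barrier from the loss of carbon dioxide from a bridged lactone with a benzene ring as product. It expected entropy to help slightly because the transition state would already be loosening toward two fragments.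

The optimised transition state has a single imaginary frequency of 593i cm-1, and the path runs in one stage. The bond from the methyl-bearing bridgehead to the carbonyl carbon appears as C5-C1 at 1.56 Å at the reactant end of the path and as C5-C1 at 1.77 Å at the transition state. The forecast of 2.35 Å for C5-C1 was 0.58 Å too long. On the oxygen side the calculation has C9-O11 at 1.46 Å at the reactant end of the path and C9-O11 at 1.91 Å at the transition state. The forecast of 2.05 Å for C9-O11 was 0.14 Å too long, which counts as a hit. But the forecast that C9-O11 would stay the shorter of the two bonds does not hold: it is the longer at the saddle point.

For the energies, the level is ωB97X-D/def2-SVP//B3LYP-D3(BJ)/def2-SVP in the gas phase and the energies are given in free energy (harmonic, 1 atm), unless something else is named; a barrier is counted from the reactant at its lowest located minimum. For the step as a whole the calculation arrives at a reaction energy in free energy (harmonic, 1 atm) between the separate, relaxed molecules of the two sides at ωB97X-D/def2-SVP//B3LYP-D3(BJ)/def2-SVP in the gas phase that comes to -57.1 kcal/mol. The climb to the saddle point comes out as a barrier of 18.4 kcal/mol in free energy (harmonic, 1 atm) above the reactant at its lowest located minimum at ωB97X-D/def2-SVP//B3LYP-D3(BJ)/def2-SVP in the gas phase. The blind forecast of 28.0 kcal/mol for the barrier in free energy (harmonic, 1 atm) above the reactant at its lowest located minimum at ωB97X-D/def2-SVP//B3LYP-D3(BJ)/def2-SVP in the gas phase was 9.6 kcal/mol too high.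

How far have the bonds come at that point? By bond order is meant the Wiberg bond order in the IAO basis, by charge the IAO charge, at B3LYP-D3(BJ)/def2-SVP. The two breaking bonds stand at a bond order of 0.63 for C5-C1 at the transition state and a bond order of 0.46 for C9-O11. The carbons of the coming ring show a bond order of 1.09 for C5-C3 and a bond order of 1.71 for C3-C4. In the motion across the saddle point, C5-C1 makes up 45% of the stretching of the two breaking bonds in the imaginary mode, and C9-O11 makes up 55% of the stretching of the two breaking bonds in the imaginary mode. C5-C1 has made 29% of its change in bond order at the transition state, and C9-O11 has made 48% of its change in bond order. At the transition state, C9-O11 is further along than C5-C1. The pair shows a synchronicity of 0.75 at the transition state. The two breaking bonds have made 39% of their change in bond order on average at the transition state. The blind forecast that the transition state would be central does not hold: the saddle point is early.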